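The forecaster thought of a concerted six-membered sigmatropic shift on seeing the structures. I look at the same drawing and commit to what it shows. The reactant is `C/[CH:5]=[CH:3]/[CH2:7][S:6][C:2]#[N:8]`. The product is `C[C@@H:5]([CH:3]=[CH2:7])[N:8]=[C:2]=[S:6]`. In the reactant S6 sits between C7 and C2, and C2 carries N8 through a triple bond. C5 carries the methyl group and a double bond to C3. In the product N8 sits on C5, and the double bond of the carbon chain lies at the other end. So S6-C7 breaks and N8-C5 forms. C7-C3 rises to a double bond, and C3-C5 drops to a single bond. C2-S6 rises to a double bond. N8-C2 goes from a triple bond to a double bond. One bond forms and one breaks. The reacting atoms at the transition state form a ring of six atoms: C5, C3, C7, S6, C2 and N8.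

The forecaster reasoned that no intermediate would be needed. It judged that the step would be pericyclic and neutral in character.

The height of the barrier is my next question. The forecaster argued that the methyl group would stabilize partial allyl-cation character at the transition state. It expected the more substituted site to work against that. It judged that the net effect would be small. The forecaster reasoned that the barrier would sit in the range of neutral six-membered rearrangements. It expected the cost of freezing the chain into a ring to add to the enthalpic barrier.

Then the geometry. The forecaster reasoned that the sulfur-carbon bond would be long and weak. It expected the allyl fragment to be stable on its own. It pictured a somewhat dissociative transition state. It expected S6-C7 to be stretched well beyond its normal length. It expected N8-C5 to be still long at that point. The forecaster reasoned that the two ends would have advanced about equally, and it concluded that the transition state would be central.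

That completes the forecast. I turn to the calculation and take one item at a time.

I need a convention before any energy. Here, energies are given in free energy (harmonic, 1 atm) at ωB97M-V/def2-TZVP//B3LYP-D3(BJ)/def2-SVP in the gas phase, unless something else is named, and a barrier is counted from the minimum at the reactant end of the path.

The climb comes now. The calculation gives a barrier in free energy (harmonic, 1 atm) above the minimum at the reactant end of the path at ωB97M-V/def2-TZVP//B3LYP-D3(BJ)/def2-SVP in the gas phase that comes to 26.0 kcal/mol. The blind forecast of 26.0 kcal/mol for the barrier in free energy (harmonic, 1 atm) above the minimum at the reactant end of the path at ωB97M-V/def2-TZVP//B3LYP-D3(BJ)/def2-SVP in the gas phase is exactly the calculated value and counts as a hit.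

I look at the far end of the step. The step closes with a reaction energy of -2.1 kcal/mol in free energy (harmonic, 1 atm) between the minima at the two ends of the path at ωB97M-V/def2-TZVP//B3LYP-D3(BJ)/def2-SVP in the gas phase.

Now the saddle point itself. The optimised structure carries a single imaginary frequency of 259i cm-1.

I take the breaking bond. The reactant has S6-C7 measuring 1.88 Å at the reactant end of the path. The saddle point has S6-C7 measuring 2.64 Å at the transition state. The forecast of 2.50 Å for S6-C7 is 0.14 Å shorter than the calculated value and counts as a hit.

I move to the new bond. The path ends with N8-C5 measuring 1.44 Å at the product end of the path. The saddle point has N8-C5 measuring 2.16 Å at the transition state. The forecast of 2.20 Å for N8-C5 is 0.04 Å longer than the calculated value and counts as a hit.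

Next I want a scale for how far each bond has come. Here, by bond order is meant the Wiberg bond order in the IAO basis, by charge the IAO charge, at B3LYP-D3(BJ)/def2-SVP.

The saddle point shows a bond order of 0.29 for N8-C5 at the transition state and a bond order of 0.30 for S6-C7. Along the unit of S6, C2 and N8 I find a bond order of 1.52 for C2-S6 and a bond order of 2.41 for N8-C2. The three allyl carbons carry a bond order of 1.57 for C7-C3 and a bond order of 1.38 for C3-C5.

Charges come in pairs, reactant end against transition state. For the sulfur the pair is S6 with a charge of 0.22 e at the reactant end of the path and S6 with a charge of -0.02 e at the transition state. For the nitrogen I have N8 with a charge of -0.24 e at the reactant end of the path and N8 with a charge of -0.32 e at the transition state. One allyl end gives C7 with a charge of -0.29 e at the reactant end of the path and C7 with a charge of -0.21 e at the transition state. The other gives C5 with a charge of -0.09 e at the reactant end of the path and C5 with a charge of 0.03 e at the transition state.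

Now the motion across the saddle. N8-C5 makes up 70% of the stretching of the two forming and breaking bonds in the imaginary mode. S6-C7 makes up 30% of the stretching of the two forming and breaking bonds in the imaginary mode.

I ask how far each bond has travelled. N8-C5 has covered 29% of the way to its product bond order at the transition state. S6-C7 has covered 68% of the way to its product bond order. S6-C7 is further along than N8-C5 at the transition state. So the two ends have advanced less equally than the forecaster expected.

The course of the path is my next point. Along the path the bonds change in one stage, and along the path N8-C5 lags behind S6-C7. The structure has a synchronicity of 0.60 at the transition state. The two forming and breaking bonds have made 49% of their change in bond order on average at the transition state. The blind forecast that the transition state would be central holds: the saddle point is central.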